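The reactant `[H]/N=[C:1]1\[CH2:9][N:2]=[C:5]1N` is a ring of four atoms: C1, C5, N2 and C9. C1 carries an exocyclic imine nitrogen, joined to it by a double bond. C5 carries an amino group and is doubly bonded to the ring nitrogen N2. C9 is a methylene carbon, singly bonded to N2 on one side and to C1 on the other.

What has to happen to reach `C=NC(N)=C=N`? The labelled reaction is `[H]/N=[C:1]1/[C:5](N)=[N:2][CH2:9]1>>N=[C:1]=[C:5](N)[N:2]=[CH2:9]`. C9-C1 breaks, and that is the only bond that is lost. C5-C1 rises to a double bond, so C1 ends up doubly bonded on both sides, to its imine nitrogen and to C5. C5-N2 drops to a single bond. C9-N2 rises to a double bond, which leaves C9 as a terminal methylene end on nitrogen. The amino group stays on C5 throughout. The reacting atoms form a ring of four atoms at the transition state.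

How high would one put the barrier from the structures alone? The forecaster reasoned that opening the small ring releases energy, and it reasoned that building the cumulated unit at C1 costs some of it back. The forecaster thought that the amino group on C5 would stabilise the transition state somewhat. It reasoned that the imine at C1 should help as well, since C1 could take on its new bonding smoothly as the bond lengthens. On these points the forecaster expected a barrier a little under that of an unsubstituted opening of such a ring.

Where would the saddle point sit, and what shape would the path have? The forecaster argued that the two opposing contributions should roughly cancel, so the transition state was expected near the middle of the path. The forecaster reasoned that a single bond breaks with the electrons reorganising along with it, so the path should run in one stage.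

Two conventions come before any number. For the energies, energies are given in electronic energy at B3LYP-D3(BJ)/def2-SVP in the gas phase, unless something else is named, and a barrier is counted from the minimum at the reactant end of the path. For the bonds, bond orders are Wiberg bond orders in the IAO basis and charges are IAO charges.

The bond to watch along the path is C9-C1. On the way up to the saddle point, at 26% of the stretch of the path in which the bonds change the electronic energy at B3LYP-D3(BJ)/def2-SVP in the gas phase is 23.2 kcal/mol above the minimum at the reactant end of the path, with C9-C1 at 1.92 Å (bond order 0.78).

The next thing to look at is the top of the path. The climb ends in a barrier in electronic energy above the minimum at the reactant end of the path at B3LYP-D3(BJ)/def2-SVP in the gas phase that comes to 34.9 kcal/mol. On the same geometries, the second level gives a barrier in electronic energy above the minimum at the reactant end of the path at ωB97M-V/def2-TZVP//B3LYP-D3(BJ)/def2-SVP in the gas phase that comes to 40.4 kcal/mol. As to the height, the blind forecast of 30.0 kcal/mol for the barrier in electronic energy above the minimum at the reactant end of the path at B3LYP-D3(BJ)/def2-SVP in the gas phase came out 4.9 kcal/mol too low.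

Where on the path is this top? The transition state lies at 57% of the stretch of the path in which the bonds change. The blind forecast that the transition state would be central holds: judged by how far the bond changes have come, the transition state is central.

Beyond the saddle point the ring bond is the thing to watch again: at 74% of the stretch of the path in which the bonds change the electronic energy at B3LYP-D3(BJ)/def2-SVP in the gas phase is 30.8 kcal/mol above the minimum at the reactant end of the path, with C9-C1 at 2.41 Å (bond order 0.25).

There remains the shape of the whole path. The blind forecast that the path would run in one stage holds: along the path the bonds change in one stage.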